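Reading `CO[C:5]1=[CH:2][CH2:1][O:9][S@@:8](=O)[CH2:4]1>>CO[C:5]([CH:2]=[CH2:1])=[CH2:4].O=[S:8]=[O:9]` from the left, start with what sits on the reacting atoms: a methoxy group on C5, one hydrogen on C2, two hydrogens each on C1 and C4, and a doubly bonded oxygen on S8, which is a stereocentre as drawn. The step drawn here, read from left to right, is a retro-hetero-Diels-Alder loss of sulfur dioxide from a sultine to a diene.

The sultine `CO[C:5]1=[CH:2][CH2:1][O:9][S@@:8](=O)[CH2:4]1` is a six-membered ring of four carbons, one sulfur and one oxygen. Going round it: C5 is joined to C2 by the ring's only carbon-carbon double bond, C2 is joined to the methylene carbon C1, C1 to O9, O9 to S8, S8 to the methylene carbon C4, and C4 back to C5. S8 thus has two ring bonds, to O9 and C4, plus its oxygen outside the ring.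

Two bonds break: C4-S8 and C1-O9. Each of them ties a ring carbon to the sulfur-oxygen part of the ring. Once they are gone, S8 and O9 leave with the doubly bonded oxygen as sulfur dioxide, `O=[S:8]=[O:9]`, and the carbons C1, C2, C5 and C4 remain as an open chain, the diene `[CH2:1]=[CH:2][C:5](=[CH2:4])OC`. In that chain C4-C5 rises to a double bond, C2-C1 rises to a double bond, and C5-C2 drops to a single bond. O9-S8 rises to a double bond, giving the sulfur its two doubly bonded oxygens. C5 keeps its methoxy group, and C1 and C4 are now terminal methylene ends. At the saddle point the reacting atoms form a ring of six atoms, and the transition state is exo.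

Barriers from the reactant at its lowest located minimum, in electronic energy, in the gas phase, on geometries optimised at B3LYP-D3(BJ)/def2-SVP. -0.3 kcal/mol: by so much this step's barrier moves from B3LYP/def2-SVP, 20.1 kcal/mol, to B3LYP-D3(BJ)/def2-SVP, 19.8 kcal/mol. In its class, 78 steps computed alike, the same change comes to -0.6 kcal/mol in the median and to between -2.1 kcal/mol and +0.3 kcal/mol in eight of ten: this step lies inside that span. For a next step of this class computed alike: add the class's median to the barrier at B3LYP/def2-SVP and allow for 1.5 kcal/mol: so near the sum came to the barrier at B3LYP-D3(BJ)/def2-SVP in eight of ten or more of these steps. On this step itself 20.1 kcal/mol with the median added gives 19.5 kcal/mol, 0.3 kcal/mol from the 19.8 kcal/mol at B3LYP-D3(BJ)/def2-SVP: within that allowance.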